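The reaction as drawn is `CCC(=O)[C:7]#[N+:1][S-:2].COC(=O)[C:5]#[C:6]C(F)(F)F>>CCC(=O)[c:7]1[n:1][s:2][c:5](C(=O)OC)[c:6]1C(F)(F)F`. On the left, C7 carries the ketone group and is triply bonded to N1, which bears a positive formal charge and holds S2 with its negative one. In the other molecule C5 carries the ester group, C6 carries the trifluoromethyl group, and a triple bond joins the two.

What happens to these atoms? Two bonds form, C7-C6 and S2-C5. The drawn product holds a five-membered ring with nitrogen and sulfur side by side. The step drawn here, read from left to right, is a 1,3-dipolar cycloaddition of a nitrile sulfide to an alkyne.

How much should such a step cost? The forecaster reasoned that the ester and trifluoromethyl groups would strongly lower the empty orbital of the alkyne. It expected the filled orbitals of the nitrile sulfide to be well matched to that orbital. It judged the dipole to be a high-energy, weakly bound species that would add with small distortion cost. It expected all this to keep the barrier in electronic energy down.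

And the reaction energy? The forecaster reasoned that a high-energy dipole and one alkyne pi bond would be traded for two sigma bonds and a stabilised new ring. It expected the reaction to release energy on that account.

How high is the barrier, then? Unless something else is named, an energy here is an electronic energy at ωB97M-V/def2-TZVP on geometries from B3LYP-D3(BJ)/def2-SVP in the gas phase, and a barrier is counted from the separated molecules. The calculation finds a barrier in electronic energy above the separated molecules at ωB97M-V/def2-TZVP//B3LYP-D3(BJ)/def2-SVP in the gas phase that comes to 5.3 kcal/mol. The blind forecast of 10.0 kcal/mol for the barrier in electronic energy above the separated molecules at ωB97M-V/def2-TZVP//B3LYP-D3(BJ)/def2-SVP in the gas phase was 4.7 kcal/mol too high.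

What does that number become in other kinds of energy? Zero-point energy is the vibrational energy a molecule keeps in its lowest vibrational state. With it included, the step shows a barrier in electronic energy with zero-point energy above the separated molecules at ωB97M-V/def2-TZVP//B3LYP-D3(BJ)/def2-SVP in the gas phase that comes to 5.9 kcal/mol. Enthalpy brings a barrier in enthalpy above the separated molecules at ωB97M-V/def2-TZVP//B3LYP-D3(BJ)/def2-SVP in the gas phase that comes to 5.6 kcal/mol. Free energy in the harmonic treatment gives a barrier in free energy (harmonic, 1 atm) above the separated molecules at ωB97M-V/def2-TZVP//B3LYP-D3(BJ)/def2-SVP in the gas phase that comes to 20.3 kcal/mol. The treatment of low modes brings a barrier in free energy (low modes after Grimme, 1 atm) above the separated molecules at ωB97M-V/def2-TZVP//B3LYP-D3(BJ)/def2-SVP in the gas phase that comes to 20.7 kcal/mol. Changing the standard state leads to a barrier in free energy (harmonic, 1 M) above the separated molecules at ωB97M-V/def2-TZVP//B3LYP-D3(BJ)/def2-SVP in the gas phase that comes to 18.4 kcal/mol. With both choices made, the step has a barrier in free energy (low modes after Grimme, 1 M) above the separated molecules at ωB97M-V/def2-TZVP//B3LYP-D3(BJ)/def2-SVP in the gas phase that comes to 18.8 kcal/mol.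

What do other levels make of the same structures? Keeping the structures of the saddle point and of the minima on both sides as B3LYP-D3(BJ)/def2-SVP gave them, the barrier in electronic energy above the separated molecules in the gas phase is 2.7 kcal/mol at B3LYP-D3(BJ)/def2-SVP, 2.5 kcal/mol at B3LYP-D3(BJ)/6-31G(d), 6.1 kcal/mol at B3LYP-D3(BJ)/def2-TZVP, 9.6 kcal/mol at ωB97X-D/def2-TZVP and 5.3 kcal/mol at ωB97M-V/def2-TZVP. Taken one at a time, going from B3LYP-D3(BJ)/def2-SVP to B3LYP-D3(BJ)/6-31G(d)//B3LYP-D3(BJ)/def2-SVP, in electronic energy in the gas phase, moves the barrier, counted from the separated molecules, by 0.2 kcal/mol, which counts as about the same. Next, going from B3LYP-D3(BJ)/def2-SVP to B3LYP-D3(BJ)/def2-TZVP//B3LYP-D3(BJ)/def2-SVP, in electronic energy in the gas phase, raises the barrier, counted from the separated molecules, by 3.4 kcal/mol. Then, going from B3LYP-D3(BJ)/def2-SVP to ωB97X-D/def2-TZVP//B3LYP-D3(BJ)/def2-SVP, in electronic energy in the gas phase, raises the barrier, counted from the separated molecules, by 6.9 kcal/mol.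

What does a continuum around the molecules do? Going from the gas phase to a conductor-like polarizable continuum model of acetonitrile at B3LYP-D3(BJ)/def2-SVP, in electronic energy, raises the barrier, counted from the separated molecules, by 1.8 kcal/mol. Next, going from the gas phase to the SMD (solvation model based on density) continuum model of acetonitrile at B3LYP-D3(BJ)/def2-SVP, in electronic energy, raises the barrier, counted from the separated molecules, by 2.4 kcal/mol. Then, going from the gas phase to a conductor-like polarizable continuum model of toluene at B3LYP-D3(BJ)/def2-SVP, in electronic energy, moves the barrier, counted from the separated molecules, by 1.0 kcal/mol, which counts as about the same. Finally, going from the gas phase to the SMD (solvation model based on density) continuum model of toluene at B3LYP-D3(BJ)/def2-SVP, in electronic energy, raises the barrier, counted from the separated molecules, by 2.3 kcal/mol.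

Where does the step lead? The path ends with a -87.9 kcal/mol reaction energy in electronic energy between the minima at the two ends of the path at ωB97M-V/def2-TZVP//B3LYP-D3(BJ)/def2-SVP in the gas phase. Its two ends also show a -76.2 kcal/mol reaction energy in electronic energy between the minima at the two ends of the path at B3LYP-D3(BJ)/def2-SVP in the gas phase. The separate molecules give a -95.4 kcal/mol reaction energy in electronic energy between the separate, relaxed molecules of the two sides at ωB97M-V/def2-TZVP//B3LYP-D3(BJ)/def2-SVP in the gas phase. The blind forecast of -68.0 kcal/mol for the reaction energy in electronic energy between the separate, relaxed molecules of the two sides at ωB97M-V/def2-TZVP//B3LYP-D3(BJ)/def2-SVP in the gas phase was 27.4 kcal/mol too high.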